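`N#Cc1ccc([C:7](=O)[O:3][N-:1][C:4](=O)[CH3:5])cc1`

The forecaster thought at once of the negative charge on N1. You have the same drawing in front of you: `N#Cc1ccc([C:7](=O)[O:3][N-:1][C:4](=O)[CH3:5])cc1>>O=[C:4]=[N:1][CH3:5].N#Cc1ccc([C:7](=O)[O-:3])cc1`. The step drawn here, read from left to right, is a Lossen rearrangement of an O-acyl hydroxamate anion to an isocyanate and a carboxylate ion. What can you read off it? N1 stands between C4 of the acetyl group and O3 of the benzoate group, and the ring of that benzoate carries a cyano group. C5 is the methyl carbon on C4. Three bonds are drawn as changing: C5-N1 forms, C5-C4 breaks and N1-O3 breaks.

So what did the forecaster make of that charge? It reasoned that the charge would raise the nitrogen lone pair and weaken the N1-O3 bond. The forecaster argued that this cleavage would be the driving motion. The cyano group should spread the charge arriving on the leaving group and ease its departure. The forecaster judged that a plain methyl would migrate less readily than an aryl group, and that the barrier would therefore not be very low. The forecaster guessed a figure for the barrier from these two opposing effects.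

And the transition state? N1-O3 was expected to stretch strongly, since the leaving group should be good and the lone pair should push it out. C5-C4 was expected to be lengthened yet largely intact, with the methyl migration trailing. The forecaster reasoned that one late coordinate and one early coordinate would make the whole transition state central.

Now the calculation, one bond at a time. Take the nitrogen-oxygen bond. The computed path runs from an N1-O3 distance of 1.46 Å at the reactant end of the path to an N1-O3 distance of 2.18 Å at the transition state. The forecast of 2.00 Å for N1-O3 came out 0.18 Å too short.

What about the bond to the methyl carbon? Here the path runs from a C5-C4 distance of 1.52 Å at the reactant end of the path to a C5-C4 distance of 1.71 Å at the transition state. The forecast of 1.85 Å for C5-C4 came out 0.14 Å too long, which counts as a hit.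

Then the new bond: the path passes through a C5-N1 distance of 2.02 Å and closes with a C5-N1 distance of 1.43 Å at the product end of the path.

How far has each bond come at that point? Charges are IAO charges and bond orders are Wiberg bond orders in the IAO basis, at B3LYP-D3(BJ)/ma-def2-SVP (with p functions on hydrogen). The three drawn bonds show N1-O3 with a bond order of 0.22 at the transition state, C5-C4 with a bond order of 0.59 and C5-N1 with a bond order of 0.34. The neighbouring bonds stand with C4-N1 with a bond order of 1.72 and O3-C7 with a bond order of 1.40. The bond order of N1-O3 at the transition state, 0.22, is smaller than that of C5-C4, 0.59. Put as progress, N1-O3 has made 75% of its change in bond order at the transition state. Next to it, C5-C4 has made 40% of its change in bond order, and C5-N1 has made 33% of its change in bond order. On average the three forming and breaking bonds stand at 49% of their change in bond order, and the calculation adds a synchronicity of 0.74 at the transition state. The blind forecast that the transition state would be central holds: this is a central transition state.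

And along the path? Along the path N1-O3 changes before C5-C4, and along the path N1-O3 changes before C5-N1. The path has a single stage.

Then the charges. On the leaving side you find O3 with a charge of -0.27 e at the reactant end of the path and O3 with a charge of -0.58 e at the transition state. On the nitrogen side you find N1 with a charge of -0.41 e at the reactant end of the path and N1 with a charge of -0.29 e at the transition state.

That leaves the energy. Barriers are counted from the reactant at its lowest located minimum; unless something else is named they are given in electronic energy, in a conductor-like polarizable continuum model of water, at ωB97M-V/def2-TZVP//B3LYP-D3(BJ)/ma-def2-SVP (with p functions on hydrogen); the geometries were optimised in that medium too. For the step as drawn, the calculation has a reaction energy in electronic energy between the separate, relaxed molecules of the two sides at ωB97M-V/def2-TZVP//B3LYP-D3(BJ)/ma-def2-SVP (with p functions on hydrogen) in a conductor-like polarizable continuum model of water that comes to -28.1 kcal/mol. And the climb to the transition state? The calculation gives a barrier in electronic energy above the reactant at its lowest located minimum at ωB97M-V/def2-TZVP//B3LYP-D3(BJ)/ma-def2-SVP (with p functions on hydrogen) in a conductor-like polarizable continuum model of water that comes to 27.8 kcal/mol. The blind forecast of 24.0 kcal/mol for the barrier in electronic energy above the reactant at its lowest located minimum at ωB97M-V/def2-TZVP//B3LYP-D3(BJ)/ma-def2-SVP (with p functions on hydrogen) in a conductor-like polarizable continuum model of water came out 3.8 kcal/mol too low.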